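Worth drawing out by hand: `C[C@@:6]1(O)[C@H:3]2[C:9](=O)[C@H:2]21>>C/[C:6](O)=[CH:3]\[CH:2]=[C:9]=O`. C6 bears a methyl group and a hydroxyl group, C9 is a carbonyl carbon, and C3 and C2 each bear one hydrogen. In this step, as in every member of its class, two carbon-carbon bonds break and two carbon-carbon single bonds become double bonds; the members are steps that start from one molecule, all from two public data sets and recomputed here. Of a structure only the changing bonds, and which of them have an atom in common, decide on membership; 10 non-hydrogen atoms is the largest member's size. The reactant is a bicyclic ketone: four ring carbons arranged as two three-membered rings that share one edge. That shared edge is C3-C2, and each of C3 and C2 is bonded to both C6 and C9. Of the four outer ring bonds, C6-C2 and C3-C9 break; they lie opposite each other on the four-carbon perimeter. Each three-membered ring loses one bond, and the skeleton opens. C6-C3 rises to a double bond, and C2-C9 rises to a double bond. The product is a ketene with an enol at the other end of the chain: C6 now bears its methyl group, its hydroxyl group and the double bond to C3, while C9 bears double bonds to C2 and to its oxygen and has no other substituent. As drawn, the methyl group and C2 stand cis across the double bond between C6 and C3. Both barriers are electronic energies in the gas phase, counted from the minimum at the reactant end of the path, on geometries from B3LYP-D3(BJ)/def2-SVP. +3.5 kcal/mol: by so much this step's barrier moves from B3LYP-D3(BJ)/def2-SVP, 26.0 kcal/mol, to ωB97M-V/def2-TZVP, 29.5 kcal/mol. For that change the class's median is +4.6 kcal/mol over 67 steps computed alike; eight of ten lie between +2.3 kcal/mol and +6.7 kcal/mol; this step lies inside that span. For a next step of this class computed alike: add the class's median to the barrier at B3LYP-D3(BJ)/def2-SVP and allow for 2.3 kcal/mol: in eight of ten or more of these steps the sum lay that near the barrier at ωB97M-V/def2-TZVP. If nothing is added, this step's barrier at B3LYP-D3(BJ)/def2-SVP is 3.5 kcal/mol off the one at ωB97M-V/def2-TZVP; with the median added the sum reads 30.6 kcal/mol and misses by 1.1 kcal/mol: within the allowance. The 67 steps counted include this step.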